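The groups at the reacting atoms can be read straight off the drawing of this step: `C=CC[N+:7](=[CH2:9])[O-:4].O=C[CH:1]=[CH2:5]>>C=CC[N:7]1[CH2:9][CH2:5][C@H:1](C=O)[O:4]1`. On the left partner, N7 carries an allyl group, a double bond to C9 and a single bond to O4. C9 is a bare methylene end with two hydrogens and no substituent. O4 has no other group on it. As drawn, N7 holds a formal positive charge and O4 a formal negative charge. On the right partner, C1 carries one hydrogen and a formyl group, and C5 is a bare methylene end, joined to C1 by the double bond.

As drawn, from left to right, this step is a 1,3-dipolar cycloaddition of a nitrone to an alkene.

Now to the bonds, as a chemist pushing arrows on the drawing sees them. Two bonds form in this one step. C9-C5 is a new bond that joins the two methylene ends, carbon to carbon. O4-C1 is a new bond that joins the oxygen of the left partner to the carbon that bears the formyl group. C9-N7 drops to a single bond. C5-C1 drops to a single bond. N7-O4 is drawn as a single bond on both sides of the arrow. The formal charges on N7 and O4 are gone in the product as drawn.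

The product has a ring of five atoms. Going round it from nitrogen, the order is N7, C9, C5, C1, O4, and back to N7. The allyl group stays on N7, with its double bond untouched. The formyl group stays on C1, so in the product it sits on the ring carbon next to O4, and its carbon-oxygen double bond is also untouched. C1 is a stereocentre in the product as drawn, with a hydrogen, the formyl group, O4 and C5 around it. C9 and C5 end up as two ring methylene groups, side by side.

At the saddle point the reacting atoms form a ring of five atoms, and the arrangement is exo, with the formyl group's carbonyl s-cis to the reacting C5-C1 double bond.

Energies are electronic, at B3LYP-D3(BJ)/def2-SVP in the gas phase, counted from the complex of the two partners; how far a bond has come means the share made of its change in Wiberg bond order between the path's two ends. This step's barrier is 8.6 kcal/mol and its reaction energy -21.0 kcal/mol. At the saddle point C9-C5 measures 2.03 Å (bond order 0.47) and O4-C1 measures 2.34 Å (bond order 0.25). On the mean the two forming bonds have come 36% of their way at the saddle point; the 415 steps of its class computed alike show a median of 39%, eight of ten between 30% and 42%: this step lies inside that span. These steps split at their median reaction energy, -20.9 kcal/mol: the more downhill half has its saddle points at a median of 37%, the other half at 41%: in this class the bonds have come less far at the saddle points of the more downhill steps; this step is of the more downhill half. Its class beside two others computed alike, in the order of their median reaction energies; each gives that median and the median of how far the bonds have come at the saddle points: a 1,3-dipolar cycloaddition of a nitrile sulfide to an alkyne, 205 steps: -75.4 kcal/mol, 18%; this step's class, 415 steps: -20.9 kcal/mol, 39%; a 1,3-dipolar cycloaddition of nitrous oxide to an alkene, 71 steps: +0.9 kcal/mol, 42%. On a next step of this step's class allow for 9 points to either side of the class's median: eight of ten or more of its steps lie within that; less far the more downhill that next step is. At the more reliable ωB97M-V/def2-TZVP the median reaction energy for the 1,3-dipolar cycloaddition of nitrous oxide to an alkene would be about -5 kcal/mol in place of +0.9 kcal/mol, so over half of the steps counted for it are downhill, not uphill.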